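In the reaction `Fc1ccc([C@H:8]([CH:2]=[CH2:3])[O:6][C:4](C(Cl)(Cl)Cl)=[NH:7])cc1>>Fc1ccc(/[CH:8]=[CH:2]/[CH2:3][NH:7][C:4](C(Cl)(Cl)Cl)=[O:6])cc1`, C8 carries a para-fluorophenyl group, a hydrogen and O6, and it stands next to C2 of the terminal alkene C2-C3. C4 carries the trichloromethyl group and joins O6 to N7. N7-C3 forms and O6-C8 breaks. C4-O6 rises to a double bond and C8-C2 rises to a double bond. N7-C4 drops to a single bond and C2-C3 drops to a single bond.

The step drawn here, read from left to right, is a [3,3]-sigmatropic rearrangement of an allylic imidate to an amide (the Overman type).

The forecaster pictured a polarized transition state with partial positive character on C8 and partial negative character on the imidate fragment. The forecaster expected the aryl group on C8 to stabilise that positive character. It reasoned that the para-fluorine would have a net effect close to neutral. The forecaster reasoned that the trichloromethyl group would make the imidate nitrogen a poorer base. It also reasoned that this group would stabilise the negative charge on the oxygen-carbon-nitrogen fragment. The forecaster expected a barrier typical for such a rearrangement. The forecaster reasoned that trading an imidate for an amide would be a strongly favourable exchange. It expected a further gain from the new double bond between C8 and C2, which would be conjugated with the aryl ring. The forecaster expected the step to run downhill.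

As a convention for what comes next, barriers are counted from the reactant at its lowest located minimum; unless something else is named they are given in electronic energy, in the gas phase, at ωB97M-V/def2-TZVP//B3LYP-D3(BJ)/def2-SVP. The transition state is a chair, with the reacting atoms in a ring of six atoms. The calculation finds a barrier in electronic energy above the reactant at its lowest located minimum at ωB97M-V/def2-TZVP//B3LYP-D3(BJ)/def2-SVP in the gas phase that comes to 32.0 kcal/mol. The blind forecast of 26.0 kcal/mol for the barrier in electronic energy above the reactant at its lowest located minimum at ωB97M-V/def2-TZVP//B3LYP-D3(BJ)/def2-SVP in the gas phase lies 6.0 kcal/mol under the calculated value.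

The bare electronic energy is only the first kind of energy for this saddle point. Zero-point energy brings a barrier in electronic energy with zero-point energy above the reactant at its lowest located minimum at ωB97M-V/def2-TZVP//B3LYP-D3(BJ)/def2-SVP in the gas phase that comes to 30.9 kcal/mol. The enthalpy of activation is the enthalpy difference between the transition state and the reactant, which adds zero-point and thermal energy to the electronic energy. This kind of energy brings a barrier in enthalpy above the reactant at its lowest located minimum at ωB97M-V/def2-TZVP//B3LYP-D3(BJ)/def2-SVP in the gas phase that comes to 30.5 kcal/mol. Free energy comes next, with a barrier in free energy (harmonic, 1 atm) above the reactant at its lowest located minimum at ωB97M-V/def2-TZVP//B3LYP-D3(BJ)/def2-SVP in the gas phase that comes to 32.3 kcal/mol. Changing the treatment of the low modes brings a barrier in free energy (low modes after Grimme, 1 atm) above the reactant at its lowest located minimum at ωB97M-V/def2-TZVP//B3LYP-D3(BJ)/def2-SVP in the gas phase that comes to 31.6 kcal/mol. Changing the standard state brings a barrier in free energy (harmonic, 1 M) above the reactant at its lowest located minimum at ωB97M-V/def2-TZVP//B3LYP-D3(BJ)/def2-SVP in the gas phase that comes to 32.3 kcal/mol. Its counterpart for the low modes is a barrier in free energy (low modes after Grimme, 1 M) above the reactant at its lowest located minimum at ωB97M-V/def2-TZVP//B3LYP-D3(BJ)/def2-SVP in the gas phase that comes to 31.6 kcal/mol.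

The geometries can also stay fixed while the level changes. On that comparison, the barrier in electronic energy above the reactant at its lowest located minimum in the gas phase, always with the saddle point and the minima on both sides as optimised at B3LYP-D3(BJ)/def2-SVP, comes to 24.8 kcal/mol at B3LYP-D3(BJ)/def2-SVP, 26.4 kcal/mol at B3LYP/6-31G(d), 23.4 kcal/mol at B3LYP-D3(BJ)/6-31G(d) and 32.0 kcal/mol at ωB97M-V/def2-TZVP. Going from B3LYP-D3(BJ)/def2-SVP to B3LYP/6-31G(d)//B3LYP-D3(BJ)/def2-SVP, in electronic energy in the gas phase, raises the barrier, counted from the reactant at its lowest located minimum, by 1.6 kcal/mol. With the dispersion term in the same basis, going from B3LYP-D3(BJ)/def2-SVP to B3LYP-D3(BJ)/6-31G(d)//B3LYP-D3(BJ)/def2-SVP, in electronic energy in the gas phase, lowers the barrier, counted from the reactant at its lowest located minimum, by 1.4 kcal/mol.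

The step ends at the amide `O=C(NC/C=C/c1ccc(F)cc1)C(Cl)(Cl)Cl`. The path has a -19.3 kcal/mol reaction energy in electronic energy between the minima at the two ends of the path at ωB97M-V/def2-TZVP//B3LYP-D3(BJ)/def2-SVP in the gas phase. The geometry's own level gives a -23.6 kcal/mol reaction energy in electronic energy between the minima at the two ends of the path at B3LYP-D3(BJ)/def2-SVP in the gas phase. The calculation also has a -19.4 kcal/mol reaction energy in electronic energy between the separate, relaxed molecules of the two sides at ωB97M-V/def2-TZVP//B3LYP-D3(BJ)/def2-SVP in the gas phase. The blind forecast of -18.0 kcal/mol for the reaction energy in electronic energy between the separate, relaxed molecules of the two sides at ωB97M-V/def2-TZVP//B3LYP-D3(BJ)/def2-SVP in the gas phase lies 1.4 kcal/mol over the calculated value and counts as a hit.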